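One bond has to be made and two have to be broken in `C[Se@@:6](=[O:8])[C@@:9](C)(C=O)[CH3:2]>>C[Se:6][OH:8].C[C:9](C=O)=[CH2:2]`. As drawn, from left to right, this step is a selenoxide syn elimination. H2 passes from C2 to O8: H2-O8 forms and H2-C2 breaks. C9-Se6 breaks as well. In the reactant `C[Se@@](=O)C(C)(C)C=O`, Se6 bears a methyl group, the doubly bonded O8 and C9. Besides Se6, C9 bears a formyl group, a methyl group and the methyl carbon C2 that carries H2. Se6-O8 drops to a single bond, and C2-C9 rises to a double bond. The product `C[Se:6][OH:8]` has O8 as a hydroxyl oxygen on Se6, and the product `[CH2:2]=[C:9](C)C=O` has a methylene end at C2, with C9 bearing the formyl and methyl groups. At the saddle point the reacting atoms H2, C2, C9, Se6 and O8 form a ring of five atoms, and the carbonyl group on C9 is s-trans. Barriers are heights above the reactant at its lowest located minimum; every structure stays as optimised in the gas phase; a solvent model changes the energy alone; barriers are told in electronic energy, at B3LYP-D3(BJ)/def2-SVP. For this step a barrier of 13.3 kcal/mol in the gas phase stands beside one of 14.3 kcal/mol in a conductor-like polarizable continuum model of acetonitrile; that makes a shift of +1.0 kcal/mol. Among the steps counted for the class, 134 in all, the barrier shifts by a median of +2.1 kcal/mol, in eight of ten steps by +0.8 kcal/mol to +3.0 kcal/mol; this step, itself counted, lies within that span. For a further step that belongs to this class, add 2.1 kcal/mol to the value in the gas phase, and the result estimates that step's barrier in the conductor-like model of acetonitrile; the margin on that is 1.3 kcal/mol (so far does the span reach from its median); no error of a continuum model is in that margin, only the spread of the shift; at 1.3 kcal/mol the margin is over half of the median's 2.1 kcal/mol: the rule says which way the barrier shifts rather than how far. On the present step 13.3 kcal/mol plus 2.1 kcal/mol comes out at 15.4 kcal/mol; the barrier computed in the conductor-like model of acetonitrile is 14.3 kcal/mol, a distance of 1.1 kcal/mol, inside the margin; without the 2.1 kcal/mol of the rule the gap is 1.0 kcal/mol, the smaller of the two: here the 2.1 kcal/mol takes the estimate further off. On the same geometries the more reliable ωB97M-V/def2-TZVP gives this step a gas-phase barrier of 22.6 kcal/mol.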